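Look at the two molecules before you think about any energy. The diene is `C/[CH:1]=[CH:6]/[CH:2]=[CH:9]/CO` and its partner is the aldehyde `FC(F)[CH:7]=[O:5]`. What sits on the atoms that will react? C1, one end of the diene, carries a methyl group. C9, the other end, carries a hydroxymethyl group. C6 and C2 are the two inner carbons and carry only hydrogen. In the aldehyde, C7 is the carbonyl carbon, double-bonded to O5, and it bears the difluoromethyl group.

Where is the fork? C7 can bond to either end of the diene, and O5 then takes the other end. That gives two pairings of atoms, and each pairing goes by two names, endo and exo. Take path 3 as the example: `C/[CH:1]=[CH:6]/[CH:2]=[CH:9]/CO.FC(F)[CH:7]=[O:5]>>C[C@@H:1]1[CH:6]=[CH:2][C@H:9](CO)[C@H:7](C(F)F)[O:5]1`. Here C9-C7 forms and C1-O5 forms, the product is `C[C@@H]1C=C[C@H](CO)[C@H](C(F)F)O1`, and the transition state is endo. Path 2 is the other pairing: `C/[CH:1]=[CH:6]/[CH:2]=[CH:9]/CO.FC(F)[CH:7]=[O:5]>>C[C@@H:1]1[CH:6]=[CH:2][C@H:9](CO)[O:5][C@H:7]1C(F)F`. Here C1-C7 forms and C9-O5 forms, and the transition state is exo. Path 1 forms the same two bonds as path 2, ends in `C[C@H:1]1[CH:6]=[CH:2][C@@H:9](CO)[O:5][C@H:7]1C(F)F`, and has an endo transition state. Path 4 forms the same two bonds as path 3, ends in `C[C@H:1]1[CH:6]=[CH:2][C@@H:9](CO)[C@H:7](C(F)F)[O:5]1`, and has an exo transition state. On all four paths the reacting atoms form a ring of six atoms at the transition state. On each of them C7-O5 drops to a single bond, C6-C1 and C9-C2 drop to single bonds, and C2-C6 rises to a double bond.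

What would you expect from these structures alone? The forecaster reasoned that the two fluorine atoms would make the carbonyl strongly electron-poor, and that C7 would seek the diene end with the most electron density. The forecaster judged that the methyl group would be the better donor, and that it would enrich the remote end, C9. The pairing of C7 with C9 should then lie below the pairing of C7 with C1. The forecaster reasoned that the difluoromethyl group would offer no extended pi system in an endo arrangement, and it expected exo below endo within each pairing. The forecaster expected that the barriers would rise from path 4 through path 3 and path 2 to path 1.

The setting, unless another is named: electronic energy, ωB97M-V/def2-TZVP//B3LYP-D3(BJ)/def2-SVP, the gas phase, with a barrier measured from the separated molecules. The blind forecast that the barriers would rise in the order path 4, path 3, path 2 and path 1 does not hold: in rising order of the barrier in electronic energy above the separated molecules at ωB97M-V/def2-TZVP//B3LYP-D3(BJ)/def2-SVP in the gas phase: path 3, 14.9 kcal/mol, and path 1, 15.2 kcal/mol, about the same; path 2, 17.2 kcal/mol; path 4, 19.9 kcal/mol.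

Now walk each path to its transition state. By bond order is meant the Wiberg bond order in the IAO basis, by charge the IAO charge, at B3LYP-D3(BJ)/def2-SVP. Start with path 3. C9-C7 stands at 47% of its change in bond order at the transition state of path 3, and C1-O5 stands at 33% of its change in bond order. The transition state of path 3 is central. Path 2 brings the other pairing. C1-C7 stands at 46% of its change in bond order at the transition state of path 2, and C9-O5 stands at 31% of its change in bond order. The transition state of path 2 is early. Path 1 comes next, with the same new bonds under the endo name. C1-C7 stands at 47% of its change in bond order at the transition state of path 1, and C9-O5 stands at 31% of its change in bond order. At the transition state of path 1, C1-C7 is further along than C9-O5, and the transition state of path 1 is early. Path 4 remains. C9-C7 stands at 44% of its change in bond order at the transition state of path 4, and C1-O5 stands at 34% of its change in bond order. The transition state of path 4 is early.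

Now set the barriers against each other, pair by pair. Path 3 and path 1 join different ends of the diene to C7. The barrier in electronic energy above the separated molecules at ωB97M-V/def2-TZVP//B3LYP-D3(BJ)/def2-SVP in the gas phase of path 3 and that of path 1 lie 0.3 kcal/mol apart, which counts as about the same. Path 3 and path 1 lie too close to name a winner. Turning to path 2, the barrier in electronic energy above the separated molecules at ωB97M-V/def2-TZVP//B3LYP-D3(BJ)/def2-SVP in the gas phase of path 2 lies 2.3 kcal/mol above that of path 3. And for path 4, the barrier in electronic energy above the separated molecules at ωB97M-V/def2-TZVP//B3LYP-D3(BJ)/def2-SVP in the gas phase of path 4 lies 5.0 kcal/mol above that of path 3.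

Where does the charge sit at these transition states? Begin with O5, the oxygen of the carbonyl on every path. In rising order of the charge on O5 at the transition state: path 1, -0.47 e, and path 2, -0.46 e, and path 3, -0.46 e, about the same; path 4, -0.43 e. Now the diene ends. On each path one end is bonding to C7 and the other to O5, and you can read them in that order. Path 3 shows a charge of -0.15 e on C9 at the transition state of path 3 and a charge of 0.03 e on C1. Path 2 shows a charge of -0.14 e on C1 at the transition state of path 2 and a charge of 0.00 e on C9. Path 1 shows a charge of -0.12 e on C1 at the transition state of path 1 and a charge of 0.00 e on C9. Path 4 shows a charge of -0.18 e on C9 at the transition state of path 4 and a charge of 0.04 e on C1.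

Last, the products. What does closing the ring give on each path? In rising order of the reaction energy in electronic energy between the separate, relaxed molecules of the two sides at ωB97M-V/def2-TZVP//B3LYP-D3(BJ)/def2-SVP in the gas phase: path 1, -35.5 kcal/mol, and path 4, -34.6 kcal/mol, and path 3, -34.5 kcal/mol, about the same; path 2, -33.4 kcal/mol.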